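Student: When `O=[N+]([O-])c1ccc([C:2]#[N+:5][O-:9])cc1.CC(=O)[C:7]#[CH:6]>>CC(=O)[c:7]1[o:9][n:5][c:2](-c2ccc([N+](=O)[O-])cc2)[cH:6]1` runs, how high is the barrier, and where on the path does the transition state stand?

Tutor: The forecaster thought that closing the five-membered ring of the product would release a great deal of energy, and it reasoned that the transition state should then lie well before the midpoint of the path. Keep that thought in mind while we read the drawing.

As drawn, from left to right, this step is a 1,3-dipolar cycloaddition of a nitrile oxide to an alkyne.

Partner A is `O=[N+]([O-])c1ccc([C:2]#[N+:5][O-:9])cc1`, which bears C2, N5 and O9, and partner B is `[CH:6]#[C:7]C(C)=O`, which bears C6 and C7.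

Look at what each partner brings. In partner A the atoms C2, N5 and O9 are bonded in that sequence, and C2 is attached to the benzene ring that carries the nitro group. N5 has a formal positive charge and O9 a formal negative charge. In partner B, C6 and C7 share a triple bond; C6 carries a hydrogen and C7 carries the acetyl group. Two bonds form, C2-C6 and O9-C7, so a ring closes through C2, N5, O9, C7 and C6. In the product that ring holds five atoms, with the acetyl group on C7, next to O9, and the benzene ring on C2.

Now follow the forecaster from those groups to a geometry. The forecaster reasoned that the acetyl group on C7 would pull electrons out of the alkyne. It reasoned that C6 would then be the electron-poor and open end, and it mistook C2 for the nucleophilic end of the dipole, which in a nitrile oxide is the oxygen. The forecaster concluded that C2-C6 should be the shorter forming bond at the transition state. It expected O9-C7 to be the longer one because that bond must reach the carbon with the acetyl group. The forecaster expected both forming bonds to stay long next to their lengths in the product.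

The barrier came next in that line of thought. The forecaster reasoned that the nitro group would lower the frontier orbitals of the dipole. With an alkyne that would also be electron-poor, it expected the electronic pairing of the partners to be moderate and to push the barrier up. It expected the reactive dipole to hold the barrier back.

Let us take the calculation one question at a time, beginning with the two contacts between the partners. The optimised structure has a C2-C6 distance of 2.17 Å at the transition state.

The forecast of 2.18 Å for C2-C6 was 0.01 Å too long, which counts as a hit.

At the oxygen end of the dipole, the same structure has an O9-C7 distance of 2.45 Å.

The forecast of 2.45 Å for O9-C7 was exactly right, which counts as a hit.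

For comparison, the ring closes on a C2-C6 distance of 1.43 Å at the product end of the path and an O9-C7 distance of 1.35 Å.

Distances alone leave open how far the bonding has come, so we need one more measure. Before we use it, by bond order is meant the Wiberg bond order in the IAO basis, by charge the IAO charge, at B3LYP-D3(BJ)/def2-SVP. The two contacts carry C2-C6 with a bond order of 0.28 at the transition state and O9-C7 with a bond order of 0.15. Among the bonds the partners bring with them, the calculation has N5-O9 with a bond order of 1.46, C2-N5 with a bond order of 2.06 and C6-C7 with a bond order of 2.58.

Put the contacts on a scale from start to finish: C2-C6 stands at 23% of its change in bond order, and O9-C7 stands at 14% of its change in bond order. On average the two forming bonds stand at 18% of their change in bond order.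

As for the position of the saddle point on the path, the blind forecast that the transition state would be early holds: the saddle point is early. Along the path the bonds change in one stage.

Now we can turn to your first question. For the energies, what follows is enthalpy at M06-2X/def2-TZVP on geometries from B3LYP-D3(BJ)/def2-SVP in the gas phase, with each barrier counted from the complex of the two partners, wherever nothing else is named. Take the step as a whole to begin with: the calculation assigns it a -79.1 kcal/mol reaction energy at M06-2X/def2-TZVP//B3LYP-D3(BJ)/def2-SVP in the gas phase, in enthalpy, between the minima at the two ends of the path.

What passes between the partners on the way up? Turning to their orbitals, the gap from the HOMO of partner A to the LUMO of partner B at B3LYP-D3(BJ)/def2-SVP, 5.4 eV, is larger than the gap from the HOMO of partner B to the LUMO of partner A at B3LYP-D3(BJ)/def2-SVP, 4.3 eV. At the saddle point, partner A has given up 0.03 e of charge at the transition state, and partner B has taken up 0.03 e of charge at the transition state.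

What does it cost to bring each molecule into shape? Of the two, the electronic distortion energy of partner B at B3LYP-D3(BJ)/def2-SVP in the gas phase, 5.0 kcal/mol, is smaller than that of partner A, 15.2 kcal/mol.

That leaves the height you asked about, in the terms the forecaster used.

One set of structures, the saddle point and the minima on both sides as optimised at B3LYP-D3(BJ)/def2-SVP, gives a barrier in enthalpy above the complex of the two partners in the gas phase of 11.9 kcal/mol at B3LYP-D3(BJ)/def2-SVP, 12.5 kcal/mol at B3LYP-D3(BJ)/def2-TZVP, 11.6 kcal/mol at PBE0-D3(BJ)/def2-SVP, 14.8 kcal/mol at ωB97M-V/def2-TZVP and 17.0 kcal/mol at M06-2X/def2-TZVP.

The blind forecast of 15.5 kcal/mol for the barrier in enthalpy above the complex of the two partners at M06-2X/def2-TZVP//B3LYP-D3(BJ)/def2-SVP in the gas phase was 1.5 kcal/mol too low, which counts as a hit.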